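Question: how high is the barrier of the step `CS[C:7](=[S:1])[O:2][C:9]1(C(C)C)CC[CH2:8]1>>CS[C:7]([SH:1])=[O:2].CC(C)[C:9]1=[CH:8]CC1`, and what does its transition state look like?

As drawn, from left to right, this step is a Chugaev elimination.

A forecaster saw only the structures, the bonds that change, the level, the medium and what was asked; it saw no number of the calculation. In `CS[C:7](=[S:1])[O:2][C:9]1(C(C)C)CC[CH2:8]1`, C7 carries the thiocarbonyl sulfur S1 and a methylthio group, and O2 joins C7 to C9. C9 bears an isopropyl group and belongs to a four-membered ring. C8, its neighbour in that ring, carries H8. As drawn, H8-S1 forms, H8-C8 breaks and C9-O2 breaks. C8-C9 rises to a double bond, O2-C7 rises to a double bond and C7-S1 drops to a single bond. The products are `CSC(=O)S` and the alkene `CC(C)C1=CCC1`.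

The forecaster reasoned that the tertiary carbon C9 should lose the oxygen relatively easily because its alkyl substituents would stabilise the developing positive character. That should lower the barrier. A double bond inside a four-membered ring should cost extra, and that cost should push the barrier back up. The forecaster concluded that the second effect should leave the barrier raised for a tertiary case. The forecaster expected the cleavage of C9-O2 to lead and to carry the charge development, so that bond should be considerably stretched at the transition state. H8-C8 should be elongated as well, with the hydrogen well on its way toward S1. The forecaster judged that the transition state would be central.

In what comes next, energies are given in electronic energy at ωB97M-V/def2-TZVP//B3LYP-D3(BJ)/def2-SVP in the gas phase and a barrier is counted from the minimum at the reactant end of the path, unless something else is named. The saddle point on this path has a single imaginary frequency of 277i cm-1. The climb to it comes out as a barrier of 34.0 kcal/mol in electronic energy above the minimum at the reactant end of the path at ωB97M-V/def2-TZVP//B3LYP-D3(BJ)/def2-SVP in the gas phase. The blind forecast of 35.0 kcal/mol for the barrier in electronic energy above the minimum at the reactant end of the path at ωB97M-V/def2-TZVP//B3LYP-D3(BJ)/def2-SVP in the gas phase was 1.0 kcal/mol too high, which counts as a hit. For the whole step the calculation gives an 8.6 kcal/mol reaction energy in electronic energy between the minima at the two ends of the path at ωB97M-V/def2-TZVP//B3LYP-D3(BJ)/def2-SVP in the gas phase.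

What does the geometry look like at the saddle point? The reacting atoms form a ring of six atoms, with an angle H8-C8-C9-O2 of 2° at the transition state. The carbon-oxygen bond runs from C9-O2 at 1.46 Å at the reactant end of the path to C9-O2 at 2.23 Å at the transition state. The forecast of 2.00 Å for C9-O2 was 0.23 Å too short. The bond that the hydrogen leaves runs from H8-C8 at 1.09 Å at the reactant end of the path to H8-C8 at 1.20 Å at the transition state. The forecast of 1.35 Å for H8-C8 was 0.15 Å too long. The contact to sulfur shows H8-S1 at 1.89 Å, and then H8-S1 at 1.35 Å at the product end of the path.

How far have the bonds come? For this question, bond orders are Wiberg bond orders in the IAO basis and charges are IAO charges, at B3LYP-D3(BJ)/def2-SVP. The optimised structure carries a bond order of 0.26 for H8-S1 at the transition state, a bond order of 0.64 for H8-C8 and a bond order of 0.20 for C9-O2. In the rest of the ring it has a bond order of 1.25 for C8-C9, a bond order of 1.55 for O2-C7 and a bond order of 1.29 for C7-S1. C9-O2 has covered 77% of the way to its product bond order. H8-C8 has covered 31% of the way to its product bond order, and H8-S1 has covered 26% of the way to its product bond order. On average the three forming and breaking bonds stand at 45% of their change in bond order. Along the path H8-C8 lags behind C9-O2, and along the path H8-C8 and H8-S1 change together. Along the path the bonds change in one stage. The step has a synchronicity of 0.64 at the transition state. The blind forecast that the transition state would be central holds: this is a central transition state.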